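Question: for `C[N+:7](N)(/[C:6]([O-])=[N:1]/N)[CH3:2]>>C[N:7](N)[C:6](=O)[N:1](N)[CH3:2]`, say which bonds change, what the transition state looks like, and how high the barrier is in each direction.

Answer. In the reactant `C[N+:7](N)(/[C:6]([O-])=[N:1]/N)[CH3:2]`, N7 is a formally cationic nitrogen with four substituents: two methyl groups, one of them the labelled C2, an amino group, and the carbon C6. C6 in turn bears a formally anionic oxygen and is drawn with a double bond to N1, and N1 bears an amino group of its own. In the product `C[N:7](N)[C:6](=O)[N:1](N)[CH3:2]`, both formal charges are gone. C6 is now a carbonyl carbon flanked by two nitrogens, and each of these bears one methyl group and one amino group.

Setting the two drawings side by side gives the list of changes. C2-N7 breaks. C2-N1 forms. N1-C6 drops to a single bond as drawn, while the oxygen on C6 becomes a carbonyl oxygen. The methyl group therefore changes its nitrogen across C6, and the four reacting atoms C2, N7, C6 and N1 make up a ring of four atoms at the transition state.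

How is the methyl carbon held between its two nitrogens at the saddle point? The calculation gives C2-N1 at 2.18 Å and C2-N7 at 2.10 Å at the transition state. Which of these two bonds has come further? To fix the terms, charges are IAO charges and bond orders are Wiberg bond orders in the IAO basis, at B3LYP-D3(BJ)/def2-SVP on the data set's geometries. By that measure C2-N1 has made 37% of its change in bond order at the transition state, and C2-N7 has made 59% of its change in bond order. At the transition state, C2-N7 is further along than C2-N1. Does the transition state look like the reactant or like the product? On the calculation's numbers, the two forming and breaking bonds have made 48% of their change in bond order on average at the transition state, and the saddle point is central.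

What has become of the two bonds from C6 to nitrogen within the ring? The calculation finds N1-C6 with a bond order of 1.41 at the transition state and N7-C6 with a bond order of 0.86.

How high is the barrier? For the energies, barriers are counted from the reactant as the data set optimised it on its own; unless something else is named they are given in electronic energy, in the gas phase, at B3LYP-D3/TZVP. The energies are the RGD1 data set's own, at B3LYP-D3/TZVP; the set assigned the saddle point to this reaction with a trained classifier and reports no path followed from it at a DFT level; bond orders and charges are ours, at B3LYP-D3(BJ)/def2-SVP on the data set's geometries. For the forward direction the calculation gives a barrier of 51.7 kcal/mol in electronic energy at B3LYP-D3/TZVP in the gas phase (above the reactant as the data set optimised it on its own). How do the two sides compare? The calculation yields a reaction energy of -21.6 kcal/mol in electronic energy at B3LYP-D3/TZVP in the gas phase (between the molecules of the two sides, each as the data set optimised it on its own). For the way back, the calculation gives a 73.2 kcal/mol reverse barrier in electronic energy at B3LYP-D3/TZVP in the gas phase (above the product as the data set optimised it on its own).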